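`C[Si](C)(C)[C-:3]([CH:8]=[CH2:2])[N+:1](C)=[CH2:7]>>C[Si](C)(C)[C:3]1=[CH:8][CH2:2][CH2:7][N:1]1C`

`C[N+:1]([C-:3](c1ccncc1)[CH:8]=[CH2:2])=[CH2:7]>>C[N:1]1[C:3](c2ccncc2)=[CH:8][CH2:2][CH2:7]1`

The pair shown is made of two reactions of a single class: each time, from left to right as drawn, a 1,5-electrocyclisation of a C-vinyl azomethine ylide.

Both reactions share one reacting framework, and the atom labels carry over from one to the other. On the left-hand side of each stands an open-chain molecule with formal charges: N1 is positive and joined by a double bond to the methylene end C7, while its neighbour C3 is negative and carries the vinyl unit C8 and C2. On the right-hand side of each stands an uncharged product with a five-membered ring. The ring atoms are N1, C3, C8, C2 and C7. The new bond is C7-C2, which forms between the two ends of the chain and closes the ring. C3-C8 rises to a double bond, while N1-C7 and C8-C2 each drop to a single bond. The one group that is changed stands on C3: the trimethylsilyl member has the trimethylsilyl group there, bonded through silicon, and the 4-pyridyl member has the 4-pyridyl group, bonded through a ring carbon. On the left-hand side this group sits on the negative carbon. On the right-hand side it sits on the same atom, now a ring carbon double-bonded to C8. Neither C7 nor C2 carries it; each lies two bonds from C3.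

What is compared throughout is the electronic reaction energy at B3LYP-D3(BJ)/def2-SVP; right-hand side less left-hand side, taken between the reactant and the product, each at its lowest located minimum: that is either member's reaction energy; which member has the lower, that is the more negative, reaction energy is said only for differences above 1.0 kcal/mol; reactants and products keep their gas-phase structures, and the solvent model is applied to these in a single-point calculation.

In the gas phase, -41.0 kcal/mol is computed as the reaction energy of the trimethylsilyl member, -37.7 kcal/mol as that of the 4-pyridyl member: the trimethylsilyl member is lower in reaction energy by 3.3 kcal/mol.

For the reaction energy in a conductor-like polarizable continuum model of toluene the calculation returns -39.7 kcal/mol for the trimethylsilyl member and -36.6 kcal/mol for the 4-pyridyl member; the two differ by 3.1 kcal/mol, with the trimethylsilyl member the lower.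

Run the 4-pyridyl member's reaction forwards and the trimethylsilyl member's backwards, on paper: the energy of that exchange is the 4-pyridyl member's reaction energy less the trimethylsilyl member's.

The trimethylsilyl member's reaction energy shifts by +1.3 kcal/mol between the gas phase and the conductor-like model of toluene; the 4-pyridyl member's shifts by +1.1 kcal/mol; the difference reads +3.3 kcal/mol in the gas phase and +3.1 kcal/mol in the conductor-like model of toluene and so changes by 0.2 kcal/mol.

The count for this class covers 154 pairs built from 112 reactions: this change of medium shifts a reaction energy by 0.8 kcal/mol and the difference within a pair by 0.4 kcal/mol, median sizes; in eight pairs out of ten the difference changes by at most 0.7 kcal/mol; a lower member can be named in the gas phase in 132 pairs: in the conductor-like model of toluene the same member is lower in 125, the other in none, and the call is too close in 7; this pair was itself counted for the class.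

Looking ahead to the next pair of this class, take the difference in the conductor-like model of toluene to be its value in the gas phase: within 0.7 kcal/mol of that value eight times out of ten; of the 132 ranked pairs the ranking survives in 125; single reaction energies are shifted at least twice as much, 0.8 kcal/mol against 0.4 kcal/mol in the median; the accuracy of the continuum model is not what these counts test.

Held against that rule, this pair's difference changes by 0.2 kcal/mol, within the rule's 0.7 kcal/mol; in the gas phase as in the conductor-like model of toluene, the lower reaction energy belongs to the trimethylsilyl member.

How often such an estimate holds was counted on some computed cases of the class; for further cases it may hold less often.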